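The forecaster thought at once of a ring closure between two molecules, done in one go. I follow that reasoning before I look at any number.

What do the drawings give me? Partner A is `Cl[C:2]#[N+:3][N-:1]c1ccccc1`, which bears N1, C2 and N3, and partner B is `C[C:7]#[C:4]C=O`, which bears C4 and C7. The whole change is `Cl[C:2]#[N+:3][N-:1]c1ccccc1.C[C:7]#[C:4]C=O>>C[c:7]1[c:2](Cl)[n:3][n:1](-c2ccccc2)[c:4]1C=O`. Two bonds form. C2-C7 forms and N1-C4 forms. The product is a ring of five atoms as drawn. C2 bears the chlorine. N1 bears the phenyl group. C4 bears the aldehyde group. C7 bears the methyl group. That is all I can read off.

Now the forecaster's chain of thought. The forecaster reasoned that the carbon end of the three-atom unit would be its more nucleophilic end. It reasoned that the alkyne carbon remote from the aldehyde should be the more electrophilic one. The forecaster argued that the carbonyl would pull electron density through the triple bond. The forecaster concluded that the carbon-carbon contact should be the shorter of the two at the saddle point, and that the nitrogen-carbon contact should stay noticeably longer. The forecaster thought the chlorine would weaken the main orbital interaction slightly. It thought the phenyl group should spread charge and steady its molecule mildly. The methyl group was expected to add only marginally to the barrier. The forecaster judged both molecules reactive, and it expected a barrier of no great height. The forecaster assumed a strongly energy-releasing reaction. From that it inferred that the saddle point should come early, with both new bonds still long.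

I commit to geometry as my opening check. The reacting atoms form a ring of five atoms at the saddle point. The optimised structure has a C2-C7 distance of 2.31 Å at the transition state. On this carbon-carbon contact, the forecast of 2.20 Å for C2-C7 came out 0.11 Å too short, which counts as a hit. I move on to the other new bond. There I find an N1-C4 distance of 2.71 Å. The forecast of 2.55 Å for N1-C4 came out 0.16 Å too short. For scale I note the finished ring, which has a C2-C7 distance of 1.41 Å at the product end of the path and an N1-C4 distance of 1.38 Å.

Next question: how far have the bonds come? I need a convention here: charges are IAO charges and bond orders are Wiberg bond orders in the IAO basis, at B3LYP-D3(BJ)/def2-SVP. In the calculation, C2-C7 has made 16% of its change in bond order at the transition state. Likewise, N1-C4 has made 7% of its change in bond order. I also take the mean: the two forming bonds have made 11% of their change in bond order on average. The position of the saddle point is now the matter: the blind forecast that the transition state would be early holds: the saddle point is early.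

A look at the path itself. The path runs in one stage. As for the sequence, along the path C2-C7 changes before N1-C4.

Which way does charge move? Partner A has given up 0.09 e of charge at the transition state. The frontier orbitals come next, and the gap from the HOMO of partner A to the LUMO of partner B at B3LYP-D3(BJ)/def2-SVP, 4.3 eV, is smaller than the gap from the HOMO of partner B to the LUMO of partner A at B3LYP-D3(BJ)/def2-SVP, 4.9 eV.

Now the energies, and another convention: barriers are counted from the separated molecules; unless something else is named they are given in electronic energy, in the gas phase, at ωB97X-D/def2-TZVP//B3LYP-D3(BJ)/def2-SVP. I start with the cost of bending each molecule into shape. The 5.3 kcal/mol of electronic energy to distort partner A, the 4.2 kcal/mol of electronic energy to distort partner B and the electronic interaction energy of -12.4 kcal/mol between them add up to the barrier of -2.9 kcal/mol in electronic energy above the separated molecules at B3LYP-D3(BJ)/def2-SVP in the gas phase.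

The product side follows. The computed result is a reaction energy of -114.1 kcal/mol in electronic energy between the separate, relaxed molecules of the two sides at ωB97X-D/def2-TZVP//B3LYP-D3(BJ)/def2-SVP in the gas phase.

The height of the climb remains. The calculation yields a barrier in electronic energy above the separated molecules at ωB97X-D/def2-TZVP//B3LYP-D3(BJ)/def2-SVP in the gas phase that comes to 3.8 kcal/mol. Set against that number, the blind forecast of 12.0 kcal/mol for the barrier in electronic energy above the separated molecules at ωB97X-D/def2-TZVP//B3LYP-D3(BJ)/def2-SVP in the gas phase came out 8.2 kcal/mol too high.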